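The reaction `COC(=O)C[C:1]#[N+:8][S-:6].[CH2:4]=[O:7]>>COC(=O)C[C:1]1=[N:8][S:6][O:7][CH2:4]1` calls for two new bonds, C1-C4 and S6-O7. C1-N8 is drawn triple on the left and double on the right, and C4-O7 drops to a single bond. The ester group and the methylene link that joins it to C1 are drawn alike on both sides. The product holds a five-membered ring. The step drawn here, read from left to right, is a 1,3-dipolar cycloaddition of a nitrile sulfide to a carbonyl group. This way round is one of two ways in which these two partners could add; calculation alone does not settle which way such partners take in an experiment.

How high does the path climb between its two ends? How far does that figure move from one kind of energy to the next? From which starting point is it counted, and where does the step lead? For the discussion ahead, unless something else is named, an energy here is an electronic energy at ωB97M-V/def2-TZVP on geometries from B3LYP-D3(BJ)/def2-SVP in the gas phase and a barrier is counted from the separated molecules.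

On that convention the calculation finds a barrier that comes to 14.3 kcal/mol in electronic energy above the separated molecules at ωB97M-V/def2-TZVP//B3LYP-D3(BJ)/def2-SVP in the gas phase. Zero-point energy is the next term to enter, and the path then shows a barrier that comes to 16.3 kcal/mol in electronic energy with zero-point energy above the separated molecules at ωB97M-V/def2-TZVP//B3LYP-D3(BJ)/def2-SVP in the gas phase. Enthalpy brings a barrier that comes to 15.1 kcal/mol in enthalpy above the separated molecules at ωB97M-V/def2-TZVP//B3LYP-D3(BJ)/def2-SVP in the gas phase. Free energy is the next kind, and with it the saddle point carries a barrier that comes to 27.4 kcal/mol in free energy (harmonic, 1 atm) above the separated molecules at ωB97M-V/def2-TZVP//B3LYP-D3(BJ)/def2-SVP in the gas phase. The treatment of the low vibrational modes is a further choice inside that kind of energy, and the calculation then has a barrier that comes to 27.8 kcal/mol in free energy (low modes after Grimme, 1 atm) above the separated molecules at ωB97M-V/def2-TZVP//B3LYP-D3(BJ)/def2-SVP in the gas phase.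

The standard state for dissolved species refers every molecule to a fixed concentration, in place of the fixed pressure used for a gas. The change of standard state gives two further values. One is a barrier that comes to 25.5 kcal/mol in free energy (harmonic, 1 M) above the separated molecules at ωB97M-V/def2-TZVP//B3LYP-D3(BJ)/def2-SVP in the gas phase. The other is a barrier that comes to 25.9 kcal/mol in free energy (low modes after Grimme, 1 M) above the separated molecules at ωB97M-V/def2-TZVP//B3LYP-D3(BJ)/def2-SVP in the gas phase.

All of these figures share one zero, the two molecules apart. Yet two partners can also meet in a complex, a minimum at the reactant end of the path, and a count can begin there. What does the same saddle point look like from that minimum? The calculation gives a barrier that comes to 20.5 kcal/mol in electronic energy above the complex of the two partners at ωB97M-V/def2-TZVP//B3LYP-D3(BJ)/def2-SVP in the gas phase. Beside it stands a barrier that comes to 22.4 kcal/mol in free energy (low modes after Grimme, 1 M) above the complex of the two partners at ωB97M-V/def2-TZVP//B3LYP-D3(BJ)/def2-SVP in the gas phase. As for the distance between the two zeros, counted from the complex of the two partners the barrier in electronic energy at B3LYP-D3(BJ)/def2-SVP in the gas phase is 8.9 kcal/mol higher than counted from the separated molecules. Keep basis-set superposition in mind: with a double-zeta basis, partners that sit close use each other's basis functions, so the complex and the saddle point both come out a few kcal/mol too low relative to the separated molecules.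

What remains is the far end of the path. The step has a -12.9 kcal/mol reaction energy in electronic energy between the minima at the two ends of the path at B3LYP-D3(BJ)/def2-SVP in the gas phase. The same step yields a -26.3 kcal/mol reaction energy in electronic energy between the minima at the two ends of the path at ωB97M-V/def2-TZVP//B3LYP-D3(BJ)/def2-SVP in the gas phase.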